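On seeing `CC(C)(C)[N+:3](=[CH2:2])[O-:5].N#C/[CH:1]=[CH:7]/C#N>>CC(C)(C)[N:3]1[CH2:2][C@@H:1](C#N)[C@H:7](C#N)[O:5]1` the forecaster mistook C2 for the nucleophilic end of the dipole, which in a nitrone is the oxygen, and thought that the alkene with its two cyano groups should be strongly electron poor.

As drawn, from left to right, this step is a 1,3-dipolar cycloaddition of a nitrone to an alkene. Partner A is `[CH2:2]=[N+:3]([O-:5])C(C)(C)C`, which bears C2, N3 and O5, and partner B is `N#C/[CH:1]=[CH:7]/C#N`, which bears C1 and C7. Two bonds form, C2-C1 and O5-C7, while C2-N3 and C1-C7 each drop to a single bond. The ring of five atoms in the product runs N3, C2, C1, C7, O5. The tert-butyl group stands on N3, and C1 and C7 each bear a cyano group.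

What, from these drawings alone, should the transition state look like? The forecaster reasoned that the filled orbital of the dipole would give electrons to the empty orbital of the alkene. It concluded that C2-C1 should be the shorter of the two forming bonds at the transition state. The forecaster judged that C1 and C7 were electronically alike, and it expected a moderate difference between the two lengths. How far along the path should that point lie? The forecaster argued that both forming bonds would already stand close to their final lengths, and it pictured the transition state as central. And how high should the barrier be? The forecaster reasoned from an activated alkene and a simple nitrone. It expected the tert-butyl group to raise the barrier slightly. The pull of the cyano groups should be partly offset by their withdrawal from the oxygen end, and that too should raise the barrier slightly.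

Now the calculation, and first its convention: the level is PBE0-D3(BJ)/def2-TZVP//B3LYP-D3(BJ)/def2-SVP in the gas phase, the energies are given in free energy (low modes after Grimme, 1 atm) and a barrier is counted from the complex of the two partners, unless something else is named.

Does the path pause at an intermediate on the way? The path has a single stage, and its saddle point carries a single imaginary frequency of 366i cm-1.

How far apart do the closing atoms stand at that saddle point? The optimised structure has C2-C1 at 2.08 Å at the transition state. The forecast of 2.18 Å for C2-C1 is 0.10 Å longer than the calculated value and counts as a hit. For the other new contact the same structure has O5-C7 at 2.01 Å. The forecast of 2.32 Å for O5-C7 is 0.31 Å longer than the calculated value. The guess that C2-C1 would be the shorter of the two forming bonds does not hold. The finished ring has C2-C1 at 1.56 Å at the product end of the path and O5-C7 at 1.43 Å. At the saddle point both bonds thus stand further from their final lengths than the forecaster's word "close" suggests.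

A length is one measure, and a second one comes in here: by bond order is meant the Wiberg bond order in the IAO basis, by charge the IAO charge, at B3LYP-D3(BJ)/def2-SVP. The saddle point has C2-C1 with a bond order of 0.46 at the transition state and O5-C7 with a bond order of 0.41. The three remaining ring bonds show C2-N3 with a bond order of 1.34, C1-C7 with a bond order of 1.31 and N3-O5 with a bond order of 1.24. What share of the change has each new bond reached? C2-C1 stands at 47% of its change in bond order, and O5-C7 stands at 40% of its change in bond order. On average the two forming bonds stand at 44% of their change in bond order, and the structure has a synchronicity of 0.91 at the transition state. The motion over the saddle point adds one further figure: of the stretching of the two forming bonds in the imaginary mode, C2-C1 makes up 69%. On the position of the saddle point along the path: the blind forecast that the transition state would be central holds: the saddle point is central.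

Has charge moved between the partners by this point? Partner A has given up 0.17 e of charge at the transition state, and partner B has taken up 0.17 e of charge at the transition state. What do the frontier orbitals of the two partners look like? The gap from the HOMO of partner B to the LUMO of partner A at B3LYP-D3(BJ)/def2-SVP, 8.0 eV, is larger than the gap from the HOMO of partner A to the LUMO of partner B at B3LYP-D3(BJ)/def2-SVP, 2.8 eV.

What does it cost to bend each partner into its shape at the saddle point? The electronic distortion energy of partner B at B3LYP-D3(BJ)/def2-SVP in the gas phase, 13.9 kcal/mol, is smaller than that of partner A, 17.2 kcal/mol. What comes back once the two distorted partners meet? Next comes an electronic interaction energy of -30.3 kcal/mol between the two distorted partners at the transition state at B3LYP-D3(BJ)/def2-SVP in the gas phase. And what separates the two ends of the step? The calculation has a reaction energy of -15.5 kcal/mol at PBE0-D3(BJ)/def2-TZVP//B3LYP-D3(BJ)/def2-SVP in the gas phase, in free energy (low modes after Grimme, 1 atm), between the minima at the two ends of the path.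

How high, then, is the climb? Keeping the structures of the saddle point and of the minima on both sides as B3LYP-D3(BJ)/def2-SVP gave them, the barrier in free energy (low modes after Grimme, 1 atm) above the complex of the two partners in the gas phase is 13.0 kcal/mol at B3LYP-D3(BJ)/def2-SVP, 12.2 kcal/mol at M06-2X/6-31G(d), 9.8 kcal/mol at PBE0-D3(BJ)/def2-SVP, 12.9 kcal/mol at ωB97X-D/def2-SVP and 11.8 kcal/mol at PBE0-D3(BJ)/def2-TZVP. The blind forecast of 19.0 kcal/mol for the barrier in free energy (low modes after Grimme, 1 atm) above the complex of the two partners at PBE0-D3(BJ)/def2-TZVP//B3LYP-D3(BJ)/def2-SVP in the gas phase lies 7.2 kcal/mol over the calculated value.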